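`Cl[C:9][CH2:4]c1ccco1`

Chlorine on C9, a furan ring on C4: those are the groups at the reacting atoms in `Cl[C:9][CH2:4]c1ccco1>>Cl/[CH:9]=[CH:4]/c1ccco1`. The step drawn here, read from left to right, is a 1,2-shift of hydrogen in a singlet carbene.

Reading the left side first, for my own later use. C9 is the carbene carbon. As drawn it has two neighbours, the chlorine and C4, and it carries no hydrogen in the reactant `Cl[C:9][CH2:4]c1ccco1`. C4 is a methylene carbon: it bears H4, a second hydrogen, the ring, and C9. Its bond to the ring runs to the ring carbon next to the oxygen. The furan ring is five-membered, with four carbons and one oxygen, and it has two double bonds as drawn. No atom carries a formal charge in the drawing. The chlorine stands directly on the carbene carbon, and the ring stands one atom away from it.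

Now the changes, which all lie among three named atoms. H4 is the atom that changes partners: the H4-C4 bond breaks, and the H4-C9 bond forms. C4-C9, a single bond on the left, rises to a double bond. The chlorine and the ring keep their bonds: the carbon-chlorine bond and the ring bonds are drawn the same on both sides, and the link from C4 to the ring is a single bond on both sides.

New in the product `Cl/[CH:9]=[CH:4]/c1ccco1` is the carbon-carbon double bond, with C9 now bearing the chlorine and the former H4, and C4 bearing the ring and its remaining hydrogen. As drawn, the chlorine and the ring stand trans across that double bond.

Barriers from the reactant at its lowest located minimum, in electronic energy, in the gas phase, on geometries optimised at B3LYP-D3(BJ)/def2-SVP. Between B3LYP/def2-SVP and B3LYP-D3(BJ)/def2-SVP this step's barrier moves by +1.0 kcal/mol: from 7.3 kcal/mol to 8.3 kcal/mol. Among the 117 steps of its class computed alike the median move is +0.3 kcal/mol; between 0.0 kcal/mol and +1.3 kcal/mol lie eight of ten: this step lies inside that span. A small median move, +0.3 kcal/mol: what counts on a next step of this class computed alike is the allowance, 1.0 kcal/mol around the barrier at B3LYP/def2-SVP with the median added: it held in eight of ten or more of these steps. For this step too the sum came within the allowance: 7.6 kcal/mol, 0.7 kcal/mol from its barrier at B3LYP-D3(BJ)/def2-SVP; without the median added the miss is 1.0 kcal/mol; this step is itself among the 117 steps counted.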